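Here is today's case, and I want you to read it from the structures: `C[C:9]1=[CH:7][CH2:5][CH:8]=[C:3](c2ccc(Cl)cc2)[CH2:11]1>>C[c:9]1[cH:7][cH:5][cH:8][c:3](-c2ccc(Cl)cc2)[cH:11]1.[H][H]`. The forecaster reasoned at once that H11 on C11 and H5 on C5 would leave the ring together and join into dihydrogen. As drawn, from left to right, this step is a loss of dihydrogen from a cyclohexa-1,4-diene to an arene. You can read the bookkeeping off the drawing yourself. The ring has six carbons, the methyl group sits on C9 and the chlorophenyl group sits on C3. C11 lies between the two substituted carbons, C3 and C9, and C5 lies between C7 and C8. H5-H11 forms, while H5-C5 and C11-H11 break.

What would all that cost? The forecaster argued that the price would come from stretching H5-C5 and C11-H11 at once against an H5-H11 bond that would be only partly formed. The ring would also have to pucker to bring H5 and H11 within bonding distance. The forecaster judged that the methyl and aryl groups would stand off the breaking bonds and should trim the barrier only slightly.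

And the two stretching bonds? The forecaster expected both to lengthen by a similar amount, with C11-H11 marginally the longer. It thought the neighbours of C11 would support the change a bit better than those of C5. Where would the saddle point sit on the path? The forecaster concluded that the transition state would be central.

Now we turn to the calculation, where unless something else is named, an energy here is a free energy (low modes after Grimme, 1 atm) at ωB97M-V/def2-TZVP on geometries from B3LYP-D3(BJ)/def2-SVP in the gas phase, and a barrier is counted from the reactant at its lowest located minimum. How does the step stand overall? The calculation gives a -12.6 kcal/mol reaction energy in free energy (low modes after Grimme, 1 atm) between the separate, relaxed molecules of the two sides at ωB97M-V/def2-TZVP//B3LYP-D3(BJ)/def2-SVP in the gas phase. And how high is the climb on the way there? The computed path has a barrier in free energy (low modes after Grimme, 1 atm) above the reactant at its lowest located minimum at ωB97M-V/def2-TZVP//B3LYP-D3(BJ)/def2-SVP in the gas phase that comes to 45.7 kcal/mol. The blind forecast of 41.0 kcal/mol for the barrier in free energy (low modes after Grimme, 1 atm) above the reactant at its lowest located minimum at ωB97M-V/def2-TZVP//B3LYP-D3(BJ)/def2-SVP in the gas phase lies 4.7 kcal/mol under the calculated value. The transition state carries a single imaginary frequency of 1450i cm-1, and the path runs in one stage.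

Next, watch the distances, one bond at a time. The molecule starts out with an H5-C5 distance of 1.11 Å at the reactant end of the path, and it reaches an H5-C5 distance of 1.51 Å at the transition state. The forecast of 1.44 Å for H5-C5 is 0.07 Å shorter than the calculated value and counts as a hit. Now go across the ring to the other methylene carbon. The molecule starts out with a C11-H11 distance of 1.11 Å at the reactant end of the path, and it reaches a C11-H11 distance of 1.50 Å at the transition state. The forecast of 1.46 Å for C11-H11 is 0.04 Å shorter than the calculated value and counts as a hit. What about the bond between the two departing hydrogens? The optimised structure has an H5-H11 distance of 1.03 Å, and the path then arrives at an H5-H11 distance of 0.76 Å at the product end of the path.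

Let us look at the electrons as well, and you need one convention for that: bond orders are Wiberg bond orders in the IAO basis and charges are IAO charges, at B3LYP-D3(BJ)/def2-SVP. The reactant has 0.14 e on H5 at the reactant end of the path and 0.13 e on H11. The transition state has 0.03 e on H5 at the transition state and 0.04 e on H11. Its three changing bonds to hydrogen show a bond order of 0.45 for H5-C5, a bond order of 0.46 for C11-H11 and a bond order of 0.43 for H5-H11. Around the ring you find a bond order of 1.67 for C7-C9 and a bond order of 1.62 for C3-C8, beside a bond order of 1.19 for C5-C7.

So how far has each bond come? H5-C5 stands at 51% of its change in bond order, and C11-H11 stands at 50% of its change in bond order. At the transition state, H5-C5 and C11-H11 are about equally far along. H5-H11 stands at 43% of its change in bond order at the transition state, and on average the three forming and breaking bonds stand at 48% of their change in bond order. The blind forecast that the transition state would be central holds: the transition state is central.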